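Start with the groups at the reacting atoms. In `C/[N:8]=[CH:4]/[CH-:7][N+:6]#[C:2]c1cccc(C(F)(F)F)c1>>C[n:8]1[cH:4][cH:7][n:6][c:2]1-c1cccc(C(F)(F)F)c1`, N8 carries a methyl group, C2 carries an aryl ring, C4 and C7 carry one hydrogen each, and N6 carries neither a hydrogen nor a substituent. The step drawn here, read from left to right, is a ring closure of a C-imidoyl nitrile ylide to an imidazole.

The aryl ring is a phenyl ring with a trifluoromethyl group meta to its bond to C2. The reactant is an open chain of five reacting atoms in the order N8, C4, C7, N6, C2, with the methyl group at one end and the aryl ring at the other. N8 is doubly bonded to C4, as in an imine, and C4 is singly bonded to C7. C7 bears the formal negative charge, N6 bears the formal positive charge, and N6 is triply bonded to C2.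

The two ends of the chain are N8 and C2, and C2-N8 forms between them. Reading the product in a Kekulé drawing, C4-N8 drops to a single bond, C7-C4 rises to a double bond, and C2-N6 goes from the triple bond of the reactant to a double bond in the ring. What is new in the product is a neutral five-membered ring with two nitrogens, the imidazole. N8 now bears its methyl group and two ring bonds, and C2 bears the aryl ring between the two nitrogens.

In this class one molecule passes through the saddle point; level, geometries and harmonic frequencies: B3LYP-D3(BJ)/def2-SVP; an ideal gas, 298.15 K, 1 atm; barriers count from the reactant at its lowest located minimum. The Gibbs free energy of activation is the electronic barrier plus the changes in zero-point energy and thermal enthalpy, plus the entropy term, which is minus the temperature times the change in entropy. This step has an electronic barrier of 1.9 kcal/mol; in free energy it stands at 1.6 kcal/mol: a correction of -0.3 kcal/mol. 77 steps of the class are counted: their median correction is +0.6 kcal/mol, and four of five run from +0.1 kcal/mol to +1.2 kcal/mol; this step's correction lies under that range. The rule to carry over: electronic barrier plus 0.6 kcal/mol gives the barrier in free energy, within 0.6 kcal/mol for at least four in five counted steps. On this step the rule predicts 2.5 kcal/mol, the calculation finds 1.6 kcal/mol, 0.9 kcal/mol away, outside the margin.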